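I start from the drawing: `C[C:7]#[N+:2][CH2-:9].C[C:5](C)=[N:6]c1ccco1>>C[C:7]1=[N:2][CH2:9][N:6](c2ccco2)[C:5]1(C)C`. I read the groups off it, one reacting atom at a time. C7 carries a methyl group and is bonded to N2. N2 stands between C7 and C9 and holds the formal positive charge. C9 is a methylene end with the formal negative charge, and it has no other substituent. That is the whole of the first partner. In the second partner, C5 carries two methyl groups and is double-bonded to N6. N6 carries the furan ring, attached through the ring carbon next to the ring oxygen.

As drawn, from left to right, this step is a 1,3-dipolar cycloaddition of a nitrile ylide to an imine.

Now the bonds. C7-C5 forms. C9-N6 forms. C5-N6 drops to a single bond, and C7-N2 drops from a triple to a double bond. The product `C[C:7]1=[N:2][CH2:9][N:6](c2ccco2)[C:5]1(C)C` has a five-membered ring and carries no formal charges. That ring holds C7, N2, C9, N6 and C5, so both methyl groups stay on C5, and the furan ring stays on N6. The drawing tells me which bonds form. It leaves open where the barrier lies and how the two new bonds share the work.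

Before I walk the path, I fix the terms. Here the level is B3LYP-D3(BJ)/def2-SVP in the gas phase, energies are told in electronic energy and a barrier is measured from the complex of the two partners, save where something else is named. By bond order is meant the Wiberg bond order in the IAO basis.

I go from the reactant end. The atoms to watch are C7 and C5, then C9 and N6. 25% into the stretch of the path in which the bonds change, the electronic energy at B3LYP-D3(BJ)/def2-SVP in the gas phase stands at 9.8 kcal/mol above the complex of the two partners; C7-C5 is 2.35 Å long (bond order 0.18), C9-N6 is 2.86 Å long (0.07).

Where does the transition state lie? 40% of the stretch of the path in which the bonds change lies before the transition state. I take its height now. The climb comes out as an 11.1 kcal/mol barrier above the complex of the two partners, in electronic energy at B3LYP-D3(BJ)/def2-SVP in the gas phase. Beside it stands a 10.7 kcal/mol barrier above the complex of the two partners, in electronic energy at ωB97M-V/def2-TZVP//B3LYP-D3(BJ)/def2-SVP in the gas phase.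

How far have C7-C5 and C9-N6 come at that saddle point? At the transition state the two forming bonds stand, on average, at 26% of their change in bond order; under 40% counts as early and over 60% as late, so it is early; the per cent of the stretch measures something else, the place on the way. Which of the two has come further there? C7-C5 is further along than C9-N6 at the transition state.

Do the two bonds change together, or one after the other? Along the path C7-C5 changes before C9-N6. Where along the stretch does each reach the midpoint of its change? C7-C5 is half changed at 46% of the stretch of the path in which the bonds change, and C9-N6 is half changed at 69% of that stretch. Along the path the bonds change in one stage.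

I turn to C7-C5 and C9-N6 once more. 100% into the stretch of the path in which the bonds change, the electronic energy at B3LYP-D3(BJ)/def2-SVP in the gas phase stands at 38.4 kcal/mol below the complex of the two partners; C7-C5 is 1.55 Å long (bond order 0.95), C9-N6 is 1.65 Å long (0.87). From the point at 100% of that stretch the energy has 12.6 kcal/mol yet to fall to the minimum at the product end of the path. The step as a whole carries a reaction energy of -51.0 kcal/mol between the minima at the two ends of the path, in electronic energy at B3LYP-D3(BJ)/def2-SVP in the gas phase. On the same geometries the more reliable ωB97M-V/def2-TZVP gives this step a reaction energy of -60.8 kcal/mol.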